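`COC(=O)[C:2](C)=[N+:4]=[N-:9].c1coc([C:3]#[N:7])n1`

Question: starting from the two structures, which bonds change when the diazo ester meets the nitrile, where on the path does the transition state lie, and how high does it stand?

On the left, C2 is the carbon of the diazo unit. It carries a methyl group and a methyl ester group, and it is doubly bonded to N4, which bears the positive formal charge; N9, at the end of the chain, bears the negative one. In the partner, C3 is the nitrile carbon, attached to a five-membered ring that holds one oxygen and one nitrogen, and it is triply bonded to N7. The methyl group, the ester group and that ring all stay on the same carbons on the right side of the drawing.

The reaction as drawn is `COC(=O)[C:2](C)=[N+:4]=[N-:9].c1coc([C:3]#[N:7])n1>>COC(=O)[C@:2]1(C)[N:4]=[N:9][N:7]=[C:3]1c1ncco1`.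

As drawn, from left to right, this step is a 1,3-dipolar cycloaddition of a diazo compound to a nitrile.

Reading the drawing, two bonds form: C2-C3 and N9-N7. C2 and C3 become neighbours, and so do N9 and N7, so the chain of C2, N4 and N9 closes onto the pair C3 and N7. The ring drawn on the right has five members, three of them nitrogen atoms. C2-N4 drops to a single bond. C3-N7 is drawn triple on the left and double on the right. C2 ends up with four single bonds, to the methyl group, the ester group, N4 and C3, and it is a stereocentre as drawn. The formal charges on N4 and N9 are gone on the right.

For the path, energies are given in electronic energy at B3LYP-D3(BJ)/def2-SVP in the gas phase, unless something else is named, and a barrier is counted from the complex of the two partners. Likewise, the bond orders are of Wiberg's kind, in the IAO basis. The path has a single stage.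

Where does the transition state lie? The transition state comes at 44% of the stretch of the path in which the bonds change. How high does it stand? The calculation finds a barrier in electronic energy above the complex of the two partners at B3LYP-D3(BJ)/def2-SVP in the gas phase that comes to 25.3 kcal/mol. Beside it stands a barrier in electronic energy above the complex of the two partners at ωB97M-V/def2-TZVP//B3LYP-D3(BJ)/def2-SVP in the gas phase that comes to 25.4 kcal/mol. How far have the bond changes come at that point? Judged by how far the bond changes have come at the transition state, 36% on average (under 40% early, over 60% late), the transition state is early; the per cent of the stretch says where it lies on the way, which is another measure.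

Then the pairs to look at are C2 with C3 and N9 with N7. 50% into the stretch of the path in which the bonds change, the electronic energy at B3LYP-D3(BJ)/def2-SVP in the gas phase stands at 24.7 kcal/mol above the complex of the two partners; C2-C3 is 1.92 Å long (bond order 0.53), N9-N7 is 2.19 Å long (0.37).

C2 with C3 and N9 with N7 are again the pairs to read. 100% into that stretch the energy stands at 2.3 kcal/mol; C2-C3 is 1.53 Å long (bond order 0.94), N9-N7 is 1.52 Å long (0.97).

At 100% of that stretch the path is not yet at its end: the energy there lies 4.0 kcal/mol above the minimum at the product end of the path. The whole path carries a -1.7 kcal/mol reaction energy in electronic energy between the minima at the two ends of the path at B3LYP-D3(BJ)/def2-SVP in the gas phase.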